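`Br[C:8](=[CH2:7])[CH:5]=[O:6].CO[C:2]1=[CH:3]CCCC1`

A bromine sits on C8 of `Br[C:8](=[CH2:7])[CH:5]=[O:6]`, between the methylene end C7 and the aldehyde carbon C5, and O6 is the aldehyde oxygen. A methoxy group sits on C2 of the six-membered ring of `CO[C:2]1=[CH:3]CCCC1`, and C3, the ring carbon next to it, carries one hydrogen and the double bond to C2. The step as drawn is `Br[C:8](=[CH2:7])[CH:5]=[O:6].CO[C:2]1=[CH:3]CCCC1>>CO[C@:2]12CCCC[C@H:3]1[CH2:7][C:8](Br)=[CH:5][O:6]2`.

As drawn, from left to right, this step is a hetero-Diels-Alder reaction of a heterodiene with an alkene. The group on the reacting carbon of the ring sits under the diene's two inner atoms, and the ring that holds the reacting double bond points away from them.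

Two bonds form, C7-C3 and O6-C2, so a new ring closes through O6. As drawn, C8-C5 rises to a double bond. C7-C8 drops to a single bond, C5-O6 drops to a single bond and C3-C2 drops to a single bond.

From the structures one would expect the methoxy group on C2 to push electron density toward C3, which should make C3 the nucleophilic carbon. The forecaster reasoned that C3 would attack the electrophilic carbon C7 and that O6 would close onto C2 afterwards. The forecaster expected a path in one stage through a single transition state with no intermediate. It reasoned that C7-C3 should be largely formed at that transition state while O6-C2 should still be long. The forecaster judged that the transition state would be central once the lagging O6-C2 was weighed in. It reasoned that the strong match of the two partners should keep the barrier low.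

For what comes now, the level is B3LYP-D3(BJ)/def2-SVP in the gas phase, the energies are given in electronic energy and a barrier is counted from the complex of the two partners, unless something else is named. By bond order is meant the Wiberg bond order in the IAO basis, by charge the IAO charge.

Keep an eye on C7 and C3 in the calculation, where at 26% of the stretch of the path in which the bonds change, the electronic energy at B3LYP-D3(BJ)/def2-SVP in the gas phase is 12.7 kcal/mol above the complex of the two partners, with C7-C3 at 1.98 Å (bond order 0.45), O6-C2 at 2.94 Å (0.06).

Where does the transition state lie? The transition state comes at 31% of the stretch of the path in which the bonds change. The blind forecast that the transition state would be central does not hold: early or late is judged here by the bond orders: on average the two forming bonds have come 34% of their way at the transition state (early under 40%, late over 60%), which makes it early; the place on the way, in per cent of the stretch, is a second measure.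

How high is the climb to it? One computed figure is a barrier of 17.6 kcal/mol above the complex of the two partners, in electronic energy at ωB97M-V/def2-TZVP//B3LYP-D3(BJ)/def2-SVP in the gas phase. The figure on the path itself is a barrier of 13.2 kcal/mol above the complex of the two partners, in electronic energy at B3LYP-D3(BJ)/def2-SVP in the gas phase. The blind forecast of 13.0 kcal/mol for the barrier in electronic energy above the complex of the two partners at B3LYP-D3(BJ)/def2-SVP in the gas phase came out 0.2 kcal/mol too low, which counts as a hit.

Turning to O6 and C2, the calculation shows that at 51% of the stretch of the path in which the bonds change, the electronic energy at B3LYP-D3(BJ)/def2-SVP in the gas phase is 11.9 kcal/mol above the complex of the two partners, with C7-C3 at 1.65 Å (bond order 0.81), O6-C2 at 2.59 Å (0.16). From the point at 51% of that stretch the energy has 43.6 kcal/mol yet to fall to the minimum at the product end of the path. The calculation gives a reaction energy of -31.7 kcal/mol between the minima at the two ends of the path, in electronic energy at B3LYP-D3(BJ)/def2-SVP in the gas phase.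

Do C7-C3 and O6-C2 change together or one after the other? The blind forecast that C7-C3 would change before O6-C2 along the path holds: along the path O6-C2 lags behind C7-C3. C7-C3 reaches half of its change at 27% of the stretch of the path in which the bonds change, and O6-C2 reaches half of its change at 79% of that stretch.

How many stages does the path run in? The blind forecast that the path would run in one stage holds: the path runs in one stage.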